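`C[C:2]#[C:5][CH2:9][N@@+:3](C)(c1cccc([N+](=O)[O-])c1)[O-:7]`

The bonds to make and break are C2-O7 and C9-N3, and they are read off this reaction: `C[C:2]#[C:5][CH2:9][N@@+:3](C)(c1cccc([N+](=O)[O-])c1)[O-:7]>>C[C:2](=[C:5]=[CH2:9])[O:7][N:3](C)c1cccc([N+](=O)[O-])c1`. As drawn, from left to right, this step is a [2,3] shift of propargylamine N-oxides to O-allenyl hydroxylamines. The reactant is neutral overall, with two opposite formal charges side by side at its amine end: N3 carries the plus charge and O7, bonded to it, the minus charge. N3 holds four different groups: O7, a methyl group, a phenyl ring with a nitro group meta to N3, and the methylene carbon C9. The drawing fixes the configuration at this nitrogen. C9 carries two hydrogens and is bonded to C5, one end of the alkyne. C2, the other end of that triple bond, carries a methyl group and no hydrogen. Read along the chain, the atoms run O7, N3, C9, C5, C2, and the two ends of this five-atom chain, O7 and C2, are the pair that become bonded. In the step, C2-O7 forms and C9-N3 breaks. C2-C5 goes from a triple bond to a double bond, and C5-C9 rises to a double bond. New in the product is the allene C2, C5, C9, with double bonds from C5 to both neighbours and C9 as a bare methylene end. C2 now bears O7 beside its methyl group, O7 is uncharged and links C2 to N3, and N3 has lost its formal charge and has three single bonds. Measured from the reactant at its lowest located minimum, the two barriers share one level, B3LYP-D3(BJ)/def2-SVP, which also gave geometries and harmonic frequencies; the gas counts as ideal, 1 atm, 298.15 K; in this class one molecule passes through the saddle point. The Gibbs free energy of activation is the electronic barrier plus the changes in zero-point energy and thermal enthalpy, plus the entropy term, which is minus the temperature times the change in entropy. The correction of -3.4 kcal/mol carries this step's electronic barrier, 13.2 kcal/mol, to the barrier in free energy, 9.8 kcal/mol. One molecule keeps its translation and nearly all its rotation: the entropy term alone comes to -1.7 kcal/mol. Four in five of 36 counted steps of the class show a correction from -2.1 kcal/mol to -0.8 kcal/mol, median -1.8 kcal/mol; this step's correction lies under that range. The rule to carry over: electronic barrier less 1.8 kcal/mol gives the barrier in free energy, within 1.0 kcal/mol for at least four in five counted steps. Tried on this step: 13.2 kcal/mol with 1.8 kcal/mol taken off comes to 11.4 kcal/mol; the calculation gives 9.8 kcal/mol: 1.6 kcal/mol off, outside the margin. With the geometries unchanged, a better level, ωB97M-V/def2-TZVP, gives this step an electronic barrier of 20.7 kcal/mol.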